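`CO[C:3]1=[C:5](Cl)[CH2:9][O:6][C:2](=O)[CH2:4]1>>CO[C:3]([C:5](Cl)=[CH2:9])=[CH2:4].O=[C:2]=[O:6]`

`N#CC[C:3]1=[C:5](Cl)[CH2:9][O:6][C:2](=O)[CH2:4]1>>N#CC[C:3]([C:5](Cl)=[CH2:9])=[CH2:4].O=[C:2]=[O:6]`

One class holds both reactions shown: taken from left to right as drawn, either one is a retro-hetero-Diels-Alder loss of carbon dioxide from a 3,6-dihydro-2-pyranone to a diene.

The single change between the two structures is the group on C3: the methoxy member bears a methoxy group there, bound through its oxygen, and the cyanomethyl member bears a cyanomethyl group, bound through its methylene carbon. The left-hand side of each reaction is one molecule, a six-membered ring with an ester group built into it. The ring runs through C3, C5, C9, O6, C2 and C4 and back to C3, and C3-C5 is drawn as a double bond. The right-hand side of each reaction is two molecules: an open-chain diene with the carbon chain C4, C3, C5, C9, and carbon dioxide, made up of C2, O6 and the carbonyl oxygen on C2. In both members, C4-C2 breaks and C9-O6 breaks. C4-C3 rises to a double bond, C5-C9 rises to a double bond, O6-C2 rises to a double bond, and C3-C5 drops to a single bond. The changed group therefore sits on an atom whose bonds change, on each side: a ring carbon on the left, an inner diene carbon on the right. C4, an end of the broken C4-C2, is next to C3, and C5 stands between C3 and C9, an end of the broken C9-O6.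

The reaction energies compared come from the single level B3LYP-D3(BJ)/def2-SVP, for the gas phase; lower means further towards the negative; at 1.0 kcal/mol or less apart, two reaction energies are too close to call; structures are not part of the comparison: reactants and products are those of B3LYP-D3(BJ)/def2-SVP, and so are the harmonic frequencies; either member's reaction energy is a difference between the separate, relaxed molecules of the two sides: right-hand side less left-hand side; the conditions behind a free energy are an ideal gas at 1 atm for each molecule, and 298.15 K; both reactions split one molecule into two; the entropy gained with the new free motion enters only the free energy, with a minus sign.

The methoxy member has a reaction energy of -1.4 kcal/mol in electronic energy, the cyanomethyl member one of 2.7 kcal/mol; the difference comes to 4.1 kcal/mol, and the lower value belongs to the methoxy member.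

In free energy, -15.6 kcal/mol is computed as the reaction energy of the methoxy member, -11.0 kcal/mol as that of the cyanomethyl member: a difference of 4.6 kcal/mol, and the methoxy member lies lower.

The difference, the cyanomethyl member's reaction energy less the methoxy member's, is itself a reaction energy: that of a formal exchange, the cyanomethyl member's reaction run forwards and the methoxy member's run backwards.

Between electronic energy and free energy the shifts in reaction energy are -14.2 kcal/mol for the methoxy member, -13.7 kcal/mol for the cyanomethyl member: the difference goes from +4.1 kcal/mol to +4.6 kcal/mol, a change of 0.5 kcal/mol.

The count for this class covers 300 pairs built from 247 reactions: signs aside, the median is 14.4 kcal/mol for a reaction energy's shift and 0.5 kcal/mol for a difference's change, and 1.2 kcal/mol bounds the change in eight pairs out of ten; for the 215 pairs that can be ranked in electronic energy, the ranking in free energy is the same in 176, reversed in 1 and too close to call in 38; this pair is part of that count.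

For one more pair from the class, the difference in electronic energy is kept as the estimate in free energy, with 1.2 kcal/mol either way covering eight cases out of ten; in 176 of the 215 ranked pairs the lower member stays the same; the 0.5 kcal/mol of a difference compares with 14.4 kcal/mol for a reaction energy on its own: at least double; whether the harmonic treatment is right in itself, these counts do not say.

This pair's own difference changes by 0.5 kcal/mol between the two settings, within the rule's 1.2 kcal/mol; and the methoxy member keeps the lower reaction energy from electronic energy to free energy.

How often such an estimate holds was counted on some computed cases of the class; for further cases it may hold less often.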